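Bonds to make and break in `CC(C)(C)[C@@H:7](C)[C:5](=O)[CH:3]=[N+:4]=[N-:2]>>CC(C)(C)[C@@H:7](C)[CH:3]=[C:5]=O.[N:4]#[N:2]`: C7-C3 forms, C7-C5 breaks, C3-N4 breaks. The step drawn here, read from left to right, is a Wolff rearrangement.

The reactant `C[C@@H:7]([C:5](=O)[CH:3]=[N+:4]=[N-:2])C(C)(C)C` is a diazo ketone. C5 is its carbonyl carbon: double bond to oxygen, single bonds to C7 and C3. C7 is a stereocentre carrying one hydrogen, a methyl group and a tert-butyl group. C3 carries one hydrogen and is double-bonded to N4. N4 has the formal plus charge, N2 at the end of the chain has the formal minus charge, and N4-N2 is drawn double.

On the product side stand the ketene `C[C@@H:7]([CH:3]=[C:5]=O)C(C)(C)C` and dinitrogen `[N:4]#[N:2]`. In the ketene, C7 is bonded to C3 and C5 has two neighbours, C3 and oxygen, with a double bond to each. C5-C3 rises to a double bond. N4 and N2 leave as one neutral molecule, with N4-N2 drawn triple.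

Every structure stays as optimised in the gas phase; a solvent model changes the energy alone; the barriers told here are electronic energies, all at B3LYP-D3(BJ)/def2-SVP; as its zero a barrier has the reactant at its lowest located minimum. For this step the calculation gives a barrier of 42.3 kcal/mol in a conductor-like polarizable continuum model of acetonitrile and of 42.8 kcal/mol in the SMD (solvation model based on density) continuum model of acetonitrile; the shift with the change of model is +0.5 kcal/mol. Taking the 110 counted steps of the class together, eight of ten shifts lie from +0.3 kcal/mol to +0.8 kcal/mol, around a median of +0.6 kcal/mol; this step belongs to those counted and lies within that span. Should a further step of the class come up, its barrier in the conductor-like model of acetonitrile plus 0.6 kcal/mol stands for the one in the SMD model of acetonitrile, plus or minus 0.3 kcal/mol, the span's greatest distance from the median; what the margin covers is the shift's spread among the counted steps, not a model's error. Taking this step as the case, 42.3 kcal/mol plus 0.6 kcal/mol is 42.9 kcal/mol, beside 42.8 kcal/mol computed in the SMD model of acetonitrile; the two lie 0.1 kcal/mol apart, inside the margin; the barrier in the conductor-like model of acetonitrile, left as it is, lies 0.5 kcal/mol from the value computed in the SMD model of acetonitrile. On the same geometries the more reliable ωB97M-V/def2-TZVP puts this step's gas-phase barrier 9.9 kcal/mol lower than B3LYP-D3(BJ)/def2-SVP does.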